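A drawing is a claim, and this one is taken only for what it plainly shows. At the reactant end of the path stand two separate molecules, `[CH2-][N+]#Cc1ccccc1` and `COC(=O)C#N`, and the step as drawn is `c1ccc([C:7]#[N+:3][CH2-:9])cc1.COC(=O)[C:4]#[N:1]>>COC(=O)[C:4]1=[N:1][CH2:9][N:3]=[C:7]1c1ccccc1`. As drawn, from left to right, this step is a 1,3-dipolar cycloaddition of a nitrile ylide to a nitrile.

In the left-hand molecule C7 carries the phenyl ring and is triply bonded to N3, which bears the positive formal charge; N3 also holds C9, a methylene end with the negative formal charge. In the other molecule C4 carries the ester group and is triply bonded to N1. Reading the labels across the arrow, C7-C4 and C9-N1 are the two bonds that must form. The drawing has a triple bond between C4 and N1 on the left and a double bond between them on the right, and C7-N3 likewise goes from triple to double. Follow the atoms round the new ring and it reads C4, N1, C9, N3, C7, then C4 again. The drawn product holds a five-membered ring and carries no formal charge. That is all the drawing can vouch for; it names no distance and no energy.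

Two conventions come in here. The level is B3LYP-D3(BJ)/def2-SVP in the gas phase and the energies are given in electronic energy, unless something else is named; a barrier is counted from the complex of the two partners. Bond orders are Wiberg bond orders in the IAO basis.

The atoms to watch are C7 and C4, and C9 and N1. How far apart do those pairs stand, and what bond order do they share, near the opening of the stretch in which the bonds change? 2% into the stretch of the path in which the bonds change, the electronic energy at B3LYP-D3(BJ)/def2-SVP in the gas phase stands at 2.6 kcal/mol above the complex of the two partners; C7-C4 is 2.59 Å long (bond order 0.07), C9-N1 is 2.77 Å long (0.07).

Where does the transition state lie? The transition state comes at 36% of the stretch of the path in which the bonds change. How high does that place stand? The calculation finds a barrier in electronic energy above the complex of the two partners at B3LYP-D3(BJ)/def2-SVP in the gas phase that comes to 6.1 kcal/mol. Beside it stands a barrier in electronic energy above the complex of the two partners at ωB97M-V/def2-TZVP//B3LYP-D3(BJ)/def2-SVP in the gas phase that comes to 7.0 kcal/mol. How far have the bond changes come at that point? Judged by how far the bond changes have come at the transition state, 22% on average (under 40% early, over 60% late), the transition state is early; the per cent of the stretch says where it lies on the way, which is another measure. Along the path the bonds change in one stage.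

The atoms to check again are C7, C4, C9 and N1. Where do C7-C4 and C9-N1 stand near the close of the stretch? 98% into the stretch of the path in which the bonds change, the electronic energy at B3LYP-D3(BJ)/def2-SVP in the gas phase stands at 45.7 kcal/mol below the complex of the two partners; C7-C4 is 1.60 Å long (bond order 0.96), C9-N1 is 1.54 Å long (0.96).

At 98% of that stretch the path is not yet at its end: the energy there lies 10.4 kcal/mol above the minimum at the product end of the path. The path as a whole has a -56.1 kcal/mol reaction energy in electronic energy between the minima at the two ends of the path at B3LYP-D3(BJ)/def2-SVP in the gas phase.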